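Before any energy, what stands on the reacting atoms? The drawn step answers that: `C/[CH:4]=[CH:6]\[CH2:7][O:5]/[CH:3]=[CH:8]/c1ccc(O)cc1>>C[C@H:4]([CH:6]=[CH2:7])[C@@H:8](c1ccc(O)cc1)[CH:3]=[O:5]`. C8 carries a benzene ring with a hydroxy group in the para position, and C4 carries a methyl group. C4 and C6 form a cis double bond, and O5 links C3 to the methylene end C7.

As drawn, from left to right, this step is a Claisen-type [3,3]-sigmatropic rearrangement of an allyl vinyl or allyl aryl ether, sulfide or amine.

C8-C4 forms and O5-C7 breaks. C3-O5 and C7-C6 each rise to a double bond, while C8-C3 and C6-C4 each drop to a single bond. At the saddle point of the calculation, the reacting atoms form a ring of six atoms in a chair.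

What should such a climb cost? The forecaster reasoned that the cost would lie mainly in stretching the ether bond and aligning the two pi systems. The aryl ring on C8 should help the transition state, and the para hydroxy group should help a little more. The cis methyl group on C4 would add a penalty, which would offset part of that help. The forecaster concluded that the barrier would sit a little below that of the unsubstituted parent.

And the energy balance? The forecaster judged that the exchange of bonds would release energy. It reasoned that the conjugation of the aryl ring with the enol ether would be lost, and that this would take back part of the gain. It thought that giving up the cis alkene would return a small amount.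

What has to be fixed before a number means anything? The setting, unless another is named: electronic energy, ωB97M-V/def2-TZVP//B3LYP-D3(BJ)/def2-SVP, the gas phase, with a barrier measured from the reactant at its lowest located minimum. The climb then comes to a 30.7 kcal/mol barrier in electronic energy above the reactant at its lowest located minimum at ωB97M-V/def2-TZVP//B3LYP-D3(BJ)/def2-SVP in the gas phase. The blind forecast of 27.0 kcal/mol for the barrier in electronic energy above the reactant at its lowest located minimum at ωB97M-V/def2-TZVP//B3LYP-D3(BJ)/def2-SVP in the gas phase proved 3.7 kcal/mol too low.

How much of that figure depends on the method? The barrier in electronic energy above the reactant at its lowest located minimum in the gas phase, always with the saddle point and the minima on both sides as optimised at B3LYP-D3(BJ)/def2-SVP, comes to 24.3 kcal/mol at B3LYP-D3(BJ)/def2-SVP, 31.8 kcal/mol at M06-2X/6-31G(d), 28.0 kcal/mol at PBE0-D3(BJ)/def2-SVP, 29.2 kcal/mol at ωB97X-D/6-311+G(d,p) and 30.7 kcal/mol at ωB97M-V/def2-TZVP.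

What does each switch amount to on its own? In electronic energy in the gas phase, the change from B3LYP-D3(BJ)/def2-SVP to PBE0-D3(BJ)/def2-SVP//B3LYP-D3(BJ)/def2-SVP raises the barrier, counted from the reactant at its lowest located minimum, by 3.7 kcal/mol. Next, in electronic energy in the gas phase, the change from B3LYP-D3(BJ)/def2-SVP to ωB97X-D/6-311+G(d,p)//B3LYP-D3(BJ)/def2-SVP raises the barrier, counted from the reactant at its lowest located minimum, by 4.9 kcal/mol. The remaining switch is this one: in electronic energy in the gas phase, the change from B3LYP-D3(BJ)/def2-SVP to M06-2X/6-31G(d)//B3LYP-D3(BJ)/def2-SVP raises the barrier, counted from the reactant at its lowest located minimum, by 7.5 kcal/mol.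

Does a continuum around the molecule matter? Going from the gas phase to a conductor-like polarizable continuum model of acetonitrile at B3LYP-D3(BJ)/def2-SVP, in electronic energy, lowers the barrier, counted from the reactant at its lowest located minimum, by 1.1 kcal/mol. The second model of that solvent behaves differently: going from the gas phase to the SMD (solvation model based on density) continuum model of acetonitrile at B3LYP-D3(BJ)/def2-SVP, in electronic energy, moves the barrier, counted from the reactant at its lowest located minimum, by 0.1 kcal/mol: the two values count as about the same. The other solvent comes next. Going from the gas phase to a conductor-like polarizable continuum model of toluene at B3LYP-D3(BJ)/def2-SVP, in electronic energy, moves the barrier, counted from the reactant at its lowest located minimum, by 0.6 kcal/mol: the two values count as about the same. Its second model remains: going from the gas phase to the SMD (solvation model based on density) continuum model of toluene at B3LYP-D3(BJ)/def2-SVP, in electronic energy, moves the barrier, counted from the reactant at its lowest located minimum, by 0.2 kcal/mol: the two values count as about the same.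

Where does the step lead? The geometry's own method brings a reaction energy of -9.8 kcal/mol in electronic energy between the minima at the two ends of the path at B3LYP-D3(BJ)/def2-SVP in the gas phase. The calculation also has a reaction energy of -13.3 kcal/mol in electronic energy between the minima at the two ends of the path at ωB97M-V/def2-TZVP//B3LYP-D3(BJ)/def2-SVP in the gas phase. Another reckoning yields a reaction energy of -16.1 kcal/mol in electronic energy between the reactant and the product, each at its lowest located minimum at ωB97M-V/def2-TZVP//B3LYP-D3(BJ)/def2-SVP in the gas phase. The blind forecast of -16.0 kcal/mol for the reaction energy in electronic energy between the reactant and the product, each at its lowest located minimum at ωB97M-V/def2-TZVP//B3LYP-D3(BJ)/def2-SVP in the gas phase proved 0.1 kcal/mol too high, which counts as a hit.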